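`CC(C)(c1cccc(Cl)c1)[C:2]#[CH:3].C[S:6][OH:9]>>CC(C)(c1cccc(Cl)c1)[C:2](=[CH2:3])[S@@:6](C)=[O:9]`

`CC(C)C(C)(C)[C:2]#[CH:3].C[S:6][OH:9]>>CC(C)C(C)(C)[C:2](=[CH2:3])[S@@:6](C)=[O:9]`

One class holds both reactions shown: taken from left to right as drawn, either one is a syn addition of a sulfenic acid to an alkyne over five centres, giving the vinyl sulfoxide.

The 3-chlorophenyl member and the isopropyl member share the same sulfenic acid on the left-hand side: S6 bears a methyl group and is bonded to O9, and O9 is bonded to H9. The other molecule on that side is in each case a terminal alkyne, with C3 as its end carbon and C2 as its inner alkyne carbon. The right-hand side of each reaction is one molecule, a vinyl sulfoxide, in which C2 bears S6 and C3 is a methylene end. The same changes apply to both members: C3-H9 forms, C2-S6 forms, and O9-H9 breaks. The triple bond C3-C2 of the left-hand side is a double bond on the right-hand side, and the sulfur-oxygen bond is drawn double there.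

The one changed group stands on the carbon bonded to C2, a carbon that also bears two methyl groups and none of whose bonds change. The group is therefore on no atom whose bonds change, nor on C2 itself, but one atom beyond it, and it has this place on both sides of each reaction. In the 3-chlorophenyl member it is a benzene ring joined through a ring carbon, with chlorine meta to that link. In the isopropyl member it is a carbon bearing two methyl groups and one hydrogen.

The level B3LYP-D3(BJ)/def2-SVP and the gas phase are common to the four reaction energies; the four numbers rest on the structures optimised at B3LYP-D3(BJ)/def2-SVP, on which the harmonic frequencies are computed at the same level; which member has the lower, that is the more negative, reaction energy is said only for differences above 1.0 kcal/mol; for both members the reaction energy is taken between the separate, relaxed molecules of the two sides, right-hand side less left-hand side; each free energy is that of ideal gases at 1 atm and 298.15 K; a product that is one molecule has less free motion than the two reactants had, and only the free energy counts that loss of entropy.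

In electronic energy the 3-chlorophenyl member shows a reaction energy of -27.6 kcal/mol, the isopropyl member one of -24.3 kcal/mol; the two differ by 3.3 kcal/mol, with the 3-chlorophenyl member the lower.

The reaction energies in free energy are -10.7 kcal/mol (the 3-chlorophenyl member) and -8.0 kcal/mol (the isopropyl member); the 3-chlorophenyl member's reaction energy is the lower of the two, by 2.7 kcal/mol.

On paper, the isopropyl member's reaction forwards and the 3-chlorophenyl member's backwards add up to an exchange, whose energy is the isopropyl member's reaction energy less the 3-chlorophenyl member's.

On going from electronic energy to free energy the reaction energy of the 3-chlorophenyl member shifts by +16.9 kcal/mol, the one of the isopropyl member by +16.3 kcal/mol; with its sign, the difference is +3.3 kcal/mol before and +2.7 kcal/mol after the change, 0.6 kcal/mol apart.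

For this class the count runs over 217 pairs, which draw on 172 reactions: one reaction energy shifts by 14.9 kcal/mol and a pair's difference by 0.4 kcal/mol (median sizes); in eight pairs out of ten the difference changes by 0.8 kcal/mol at most; a lower member can be named in electronic energy in 144 pairs: in free energy the same member is lower in 135, the other in none, and the call is too close in 9; this pair is part of that count.

Given a further pair from this class, estimate the difference in free energy by the one in electronic energy; eight times out of ten the two lie within 0.8 kcal/mol; in 135 of the 144 ranked pairs the lower member stays the same; for a single reaction energy the median shift is 14.9 kcal/mol, two times the difference's 0.4 kcal/mol or more; the counts compare one setting with the other and give no verdict on the harmonic treatment.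

Carried over unchanged, this pair's difference would be off by 0.6 kcal/mol, within the 0.8 kcal/mol allowed; in electronic energy as in free energy, the lower reaction energy belongs to the 3-chlorophenyl member.

How often such an estimate holds was counted on some computed cases of the class; for further cases it may hold less often.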